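Question: `C[C:6]1([N:8]=[CH2:7])[O:4][CH:3]1[C:9]#N>>C/[C:6](=[N:8]/[CH2:7][C:9]#N)[CH:3]=[O:4]` In this step, which has come furthest at the transition state: the bond between ring oxygen and the methyl-bearing ring carbon, the bond between the other ring carbon and the cyano carbon, or the new bond from the cyano carbon to the methylene carbon?

Answer: The reactant `C[C:6]1([N:8]=[CH2:7])[O:4][CH:3]1[C:9]#N` is an epoxide with a cyano group on one ring carbon and, on the other, a methyl group and a nitrogen doubly bonded to a methylene end. The product `C/[C:6](=[N:8]/[CH2:7][C:9]#N)[CH:3]=[O:4]` is an open chain with an aldehyde group. C7-C9 forms; C3-C9 and C6-O4 break.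

In the order reactant end of the path, transition state, product end, the bonds that change have these Wiberg orders (IAO basis, at B3LYP-D3(BJ)/def2-SVP): C7-C9 0.00, 0.33, 1.03; C3-C9 1.04, 0.75, 0.00; C6-O4 0.88, 0.14, 0.06; C3-O4 0.93, 1.37, 1.92; C6-N8 1.05, 1.76, 1.86; C7-N8 1.95, 1.44, 1.00.

C6-O4 is the epoxide bond to the carbon that holds the methyl group, and C3-C9 ties the cyano group to the ring; of the bonds that form or break, C6-O4, which breaks, has come furthest at the transition state, 90% of its change in bond order, and C3-C9, which breaks, least, 28%.

Again reactant end, transition state, product end of the path: the labelled atoms' IAO charges, at B3LYP-D3(BJ)/def2-SVP, in e: C9 0.12, 0.03, 0.13; C3 0.03, 0.15, 0.22; O4 -0.40, -0.51, -0.34; C6 0.32, 0.21, 0.13; N8 -0.27, -0.16, -0.24; C7 -0.08, -0.07, -0.17.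

O4 is the epoxide oxygen of the reactant and the aldehyde oxygen of the product, and of the three places it is at the transition state that O4 is most negative: by 0.11 e against the reactant end of the path, by 0.17 e against the product end. C6, its ring neighbour, holds the methyl group and the nitrogen, and on the way to the transition state O4 and C6 have become more negative by 0.11 e and 0.11 e: the two largest such shifts among the labelled atoms. C3 is the ring carbon with the cyano group and one hydrogen, N8 the nitrogen between C6 and the methylene carbon, and the two largest shifts toward positive charge among the labelled atoms on the way to the transition state are C3's and N8's: 0.12 e and 0.11 e.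

Added up over the changing bonds that end at one atom, the Wiberg orders at the reactant end of the path, at the transition state and at the product end come to: O4 (C6-O4 and C3-O4): 1.81, 1.51, 1.98, lowest at the transition state; C6 (C6-O4 and C6-N8): 1.93, 1.90, 1.92, the same within 0.10 at all three; C3 (C3-C9 and C3-O4): 1.97, 2.12, 1.92, highest at the transition state; N8 (C6-N8 and C7-N8): 3.00, 3.20, 2.86, highest at the transition state.

Where a labelled atom with two or more changing bonds is more negative at the transition state than at either end of the path, the sum of these bonds' orders is lowest at the transition state, by 0.10 or more against both ends, in 95 of every 100 such atoms in the steps computed for this set as this one was, neither lowest nor highest by that much in 5, and highest in 0; O4 belongs to the 95 with the lowest sum at the transition state.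

For the passage of the cyano group from ring carbon to methylene carbon the calculation gives a barrier in electronic energy above the minimum at the reactant end of the path at ωB97M-V/def2-TZVP//B3LYP-D3(BJ)/def2-SVP in the gas phase that comes to 48.4 kcal/mol.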